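Bonds to sort out in `C[C:10](CC#N)=[CH2:3].Fc1c(F)c(F)c([C:2](=[O:1])[O:4][OH:6])c(F)c1F>>C[C@@:10]1(CC#N)[CH2:3][O:6]1.Fc1c(F)c(F)c([C:2]([OH:1])=[O:4])c(F)c1F`: C3-O6, C10-O6 and H6-O1 have to be made, O6-H6 and O6-O4 have to be broken. The step drawn here, read from left to right, is an epoxidation of an alkene by a peracid (the Prilezhaev reaction).

Notes for later, left side. The alkene `[CH2:3]=[C:10](C)CC#N` has its double bond between C3 and C10. C3 is a terminal methylene end with two hydrogens on it; C10 carries a methyl group and a cyanomethyl arm. The peracid `[O:1]=[C:2]([O:4][OH:6])c1c(F)c(F)c(F)c(F)c1F` is pentafluoroperbenzoic acid: a benzene ring with five fluorines, and C2 on the one remaining ring position. O1 is the carbonyl oxygen on C2. O4 is the inner oxygen of the peroxy group, bonded to C2; O6 is the outer one, and it carries H6.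

Right side. One product, `C[C@@:10]1(CC#N)[CH2:3][O:6]1`, is an epoxide, a three-membered ring of two carbons and one oxygen. O6 is now bonded to both C3 and C10, and C3-C10 drops to a single bond. C10 is drawn as a stereocentre, with one configuration shown. The other product, `[O:4]=[C:2]([OH:1])c1c(F)c(F)c(F)c(F)c1F`, is pentafluorobenzoic acid. The former H6 now sits on O1, which makes O1 the hydroxyl oxygen of the acid: C2-O1 drops to a single bond. O4 has lost its partner O6 and is the carbonyl oxygen of the acid: O4-C2 rises to a double bond.

The level is B3LYP-D3(BJ)/def2-SVP in the gas phase, for geometries and harmonic frequencies too; both reaction energies are taken between the separate, relaxed molecules of the two sides, the reactant side's energy being taken off the product side's; throughout this class two molecules become two others. For this step the calculation gives a reaction energy of -50.9 kcal/mol in electronic energy and of -49.4 kcal/mol with zero-point energy: its correction is +1.5 kcal/mol. The correction is a change in zero-point energy, the energy that every vibration keeps even at absolute zero: the product side's less the reactant side's. Over 2,071 computed steps of every class in which two molecules become two others (up to 23 non-hydrogen atoms), around a median of +1.2 kcal/mol, four in five of the corrections lie from -0.2 kcal/mol to +1.8 kcal/mol; a step of an unknown class can go by this: add 1.2 kcal/mol to its electronic reaction energy, give or take 1.4 kcal/mol. A step run backwards has the opposite correction, though, so that estimate holds only for steps like those counted. Set apart as this class, 503 counted steps show a median correction of +1.4 kcal/mol, with +1.0 kcal/mol to +1.7 kcal/mol for four in five; the step told here stands inside that range. Knowing the class sharpens the estimate: add 1.4 kcal/mol to the electronic reaction energy of a further step to reach the one with zero-point energy, margin 0.4 kcal/mol (how far that range reaches from its median); both margins are on the correction between the two kinds of energy, neither on the level's own error. On this step the coarser rule gives -49.7 kcal/mol against -49.4 kcal/mol computed: 0.3 kcal/mol apart, inside the coarser rule's margin of 1.4 kcal/mol. By the class's median, -50.9 kcal/mol plus 1.4 kcal/mol, the estimate for this step is -49.5 kcal/mol: a gap of 0.1 kcal/mol to the computed -49.4 kcal/mol, inside the class's margin of 0.4 kcal/mol; the nearer estimate is the class's.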